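Begin with what is drawn, and claim nothing beyond it. The reaction is `CC[N+:7](=[CH2:9])[O-:2].O=C(C(F)(F)F)[C:8]1=[CH:3]CCC1>>CC[N:7]1[CH2:9][C@@:8]2(C(=O)C(F)(F)F)CCC[C@H:3]2[O:2]1`. The alkene `O=C([C:8]1=[CH:3]CCC1)C(F)(F)F` carries a trifluoroacetyl group on C8, and its counterpart `FC(F)[C:8]1=[CH:3]CCC1` carries a difluoromethyl group on that same carbon; the nitrone `[CH2:9]=[N+:7]([O-:2])CC` is common to both. C3, at the other end of the double bond, holds one hydrogen and its place in the carbon ring. Two bonds form, C9-C8 and O2-C3. C8-C3 drops to a single bond, and C9-N7 drops to a single bond as well. The varied group sits directly on an atom that gains a bond.

What should one group on C8 do to the barrier? The forecaster reasoned that the difluoromethyl group would withdraw only inductively and stay out of conjugation with the double bond. The forecaster argued that the trifluoroacetyl carbonyl would be conjugated with the alkene and would drop its acceptor orbital sharply. It thought the double bond would be polarised toward attack of O2 at C3. The forecaster assumed the two groups would take up comparable room at C8. The forecaster concluded that the trifluoroacetyl member should have the lower barrier, and it guessed a size for the gap as well.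

Unless the sentence names something else, read every energy as electronic energy at ωB97M-V/def2-TZVP on geometries from B3LYP-D3(BJ)/def2-SVP in the gas phase and every barrier as measured from the separated molecules. On the order of the pair, the blind forecast that the trifluoroacetyl member would have the lower barrier holds: the barrier in electronic energy above the separated molecules at ωB97M-V/def2-TZVP//B3LYP-D3(BJ)/def2-SVP in the gas phase for the trifluoroacetyl member, 1.2 kcal/mol, is lower than that for the difluoromethyl member, 8.0 kcal/mol. How wide is the space between the two? The barrier in electronic energy above the separated molecules at ωB97M-V/def2-TZVP//B3LYP-D3(BJ)/def2-SVP in the gas phase of the trifluoroacetyl member lies 6.8 kcal/mol below that of the difluoromethyl member. The blind forecast of 4.0 kcal/mol for the gap by which the trifluoroacetyl member would lie below the other, both barriers taken in electronic energy above the separated molecules at ωB97M-V/def2-TZVP//B3LYP-D3(BJ)/def2-SVP in the gas phase, came out 2.8 kcal/mol too small.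

Two barriers say nothing yet about where the atoms stand. The charges are IAO charges and the bond orders are of Wiberg's kind, in the IAO basis, at B3LYP-D3(BJ)/def2-SVP. Where on the path does each saddle point lie? The transition state is early in both members.

The varied group stands on C8. What, then, is the distance across C9-C8? C9-C8 at the transition state of the difluoromethyl member, 2.20 Å, is shorter than that bond at the transition state of the trifluoroacetyl member, 2.38 Å. The other forming bond needs its own check: how long is O2-C3? O2-C3 at the transition state of the trifluoroacetyl member, 1.81 Å, is shorter than that bond at the transition state of the difluoromethyl member, 2.08 Å. Do the two bonds keep pace inside each member? C9-C8 and O2-C3 are about equally far along at the transition state of the difluoromethyl member. By contrast, at the transition state of the trifluoroacetyl member, C9-C8 is less advanced than O2-C3.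

Lengths place the atoms and leave the electrons open. What charge sits on the two alkene carbons? The charge on C8 at the transition state of the difluoromethyl member, -0.09 e, is more positive than that at the transition state of the trifluoroacetyl member, -0.14 e, and the charge on C3 at the transition state of the difluoromethyl member, -0.06 e, is more negative than that at the transition state of the trifluoroacetyl member, 0.02 e. And on the two nitrone ends? The charge on O2 at the transition state of the difluoromethyl member, -0.44 e, is more negative than that at the transition state of the trifluoroacetyl member, -0.39 e, and the charge on C9 at the transition state of the difluoromethyl member, -0.19 e, is more negative than that at the transition state of the trifluoroacetyl member, -0.15 e.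

Does the comparison of barriers depend on the method behind the energies? With the method that supplied the geometries, the barrier in electronic energy above the separated molecules at B3LYP-D3(BJ)/def2-SVP in the gas phase for the trifluoroacetyl member, -3.4 kcal/mol, is lower than that for the difluoromethyl member, 1.2 kcal/mol. Where does the step end for each member? The reaction energy in electronic energy between the separate, relaxed molecules of the two sides at ωB97M-V/def2-TZVP//B3LYP-D3(BJ)/def2-SVP in the gas phase for the trifluoroacetyl member, -33.1 kcal/mol, is higher than that for the difluoromethyl member, -38.5 kcal/mol. Does the O2-C3 distance at the transition state go along with the barrier in this pair? In this pair the lower barrier in electronic energy above the separated molecules at ωB97M-V/def2-TZVP//B3LYP-D3(BJ)/def2-SVP in the gas phase goes with the shorter O2-C3 distance at the transition state.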